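`N#CC[S@:5]([S:7][CH3:1])=[O:3]`

Which bonds have to be made and broken, H1-O3, H1-C1 and S7-S5, can be read from the labelled reaction: `N#CC[S@:5]([S:7][CH3:1])=[O:3]>>[CH2:1]=[S:7].N#CC[S:5][OH:3]`. As drawn, from left to right, this step is a syn elimination of a thiosulfinate over five centres, giving a thiocarbonyl compound and a sulfenic acid. The reactant is a single molecule in which two sulfur atoms are joined to each other. S5 is drawn as a stereocentre and bears O3 through a double bond, a cyanomethyl group and S7. S7 bears a methyl group with C1 as its carbon, and H1 is one of the three hydrogens on C1. The H1-C1 bond breaks, the H1-O3 bond forms and the S7-S5 bond breaks. C1-S7 rises to a double bond, and S5-O3 drops to a single bond. In one product, S7 is a thiocarbonyl sulfur on a methylene end; in the other, O3 bears the former H1 as the hydroxyl group of the sulfenic acid. At the saddle point, C1, H1, O3, S5 and S7 form a ring of five atoms. In this class one molecule passes through the saddle point; its barriers here are measured from the reactant at its lowest located minimum, at B3LYP-D3(BJ)/def2-SVP, on that level's own geometries and harmonic frequencies, the gas ideal at 1 atm, 298.15 K. The Gibbs free energy of activation is the electronic barrier plus the changes in zero-point energy and thermal enthalpy, plus the entropy term, which is minus the temperature times the change in entropy. In electronic energy the barrier is 18.9 kcal/mol, in free energy 15.5 kcal/mol: this step's correction comes to -3.4 kcal/mol. The class is counted over 32 steps: their median correction is -3.3 kcal/mol, and four in five of them fall between -3.8 kcal/mol and -2.8 kcal/mol; the step told here lies inside that range. Taking 3.3 kcal/mol off the electronic barrier of each of these steps gave the one in free energy to within 0.5 kcal/mol in at least four cases in five: the margin to keep. Here: 18.9 kcal/mol less 3.3 kcal/mol leaves 15.6 kcal/mol, against 15.5 kcal/mol computed: 0.1 kcal/mol apart, inside the margin. Oxidised sulfur needs a larger basis than def2-SVP. On the same geometries the more reliable ωB97M-V/def2-TZVP gives this step an electronic barrier of 29.5 kcal/mol.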